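`COC[C:1](=[O:6])[N-:4][N+:9]#[C:3]c1ccccc1`

Study note on the groups first: a phenyl group sits on C3 and a methoxymethyl group sits on C1, in `COC[C:1](=[O:6])[N-:4][N+:9]#[C:3]c1ccccc1>>COC[c:1]1[o:6][c:3](-c2ccccc2)[n:9][n:4]1`. The step drawn here, read from left to right, is a ring closure of an N-acyl nitrile imine to a 1,3,4-oxadiazole. The reactant is an open chain, neutral overall. C1 is a carbonyl carbon, double-bonded to O6 and single-bonded to N4, which carries the formal negative charge. N4 is bonded to N9, which carries the formal positive charge, and N9 has a triple bond to C3. O6 and C3 are the two ends of this chain, so they are the atoms that have to meet. The product is a neutral molecule with no formal charges, built on a five-membered ring of two carbons, two nitrogens and one oxygen. The new bond is C3-O6, and it closes that ring. C3 goes from two neighbours to three: N9, the phenyl carbon and now O6. O6 goes from one neighbour to two, C1 and C3. No bond is gone outright. In one Kekulé drawing of the product, C1-O6 drops to a single bond, N4-C1 rises to a double bond, and C3-N9 goes from triple to double. The energies are electronic, in the gas phase; by reaction energy is meant the difference between the reactant and the product, each at its lowest located minimum; one set of geometries, optimised at B3LYP-D3(BJ)/def2-SVP, serves both levels. From B3LYP/def2-SVP to B3LYP-D3(BJ)/def2-SVP this step's reaction energy goes from -30.5 kcal/mol to -31.6 kcal/mol, a shift of -1.1 kcal/mol. Within the class, over 134 counted steps, the same change of level shifts the reaction energy by -0.9 kcal/mol in the median, by -1.0 kcal/mol to -0.5 kcal/mol in eight of ten; among those counted, this step lies under that span. On a further step of the class, the estimate of the reaction energy at B3LYP-D3(BJ)/def2-SVP is the value at B3LYP/def2-SVP less 0.9 kcal/mol; the margin is 0.4 kcal/mol, that span's farthest reach from its median; it is the shift's spread that the margin measures: how near either level comes to the true value is another matter. Applied to this step, the rule turns -30.5 kcal/mol into -31.4 kcal/mol (less 0.9 kcal/mol); the calculation at B3LYP-D3(BJ)/def2-SVP has -31.6 kcal/mol; the difference, 0.2 kcal/mol, is inside the margin; since the margin is the span's longer side, a step beyond the end nearer the median can still lie inside it. This step's reaction energy is better taken from ωB97M-V/def2-TZVP, which on the same geometries gives -40.9 kcal/mol.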